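As drawn, `CC(=O)[N-:5]/[N+:7](C)=[N:6]/C.C1CC1[CH:9]=[CH2:1]>>CC(=O)[N:5]1[N:7](C)[N:6](C)[C@@H:9](C2CC2)[CH2:1]1` places an acetyl group and a formal negative charge on N5, a methyl group and a formal positive charge on N7, a methyl group on N6 and a cyclopropyl group on C9, while C1 is a bare methylene end. As drawn, from left to right, this step is a 1,3-dipolar cycloaddition of an azimine to an alkene. Two bonds form, N6-C9 and N5-C1, and they close a ring of five atoms in the product. N6-N7 and C9-C1 each drop to a single bond.

The forecaster reasoned that the acetyl group pulled the negative charge into the carbonyl and left the dipole less nucleophilic. The forecaster judged the cyclopropyl group a weak donor and the orbital gap fairly large. It argued that a stable dipole such as an azimine should cost energy to desymmetrize. A barrier above that of a strongly matched pair would be the result. The forecaster reasoned that nitrogen-carbon single bonds were reasonably strong. It expected a clearly exothermic step, but it also expected lone-pair repulsion among three contiguous nitrogens and partial loss of the acetyl conjugation to make the step less exothermic than an all-carbon case.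

Unless something else is named, an energy here is an electronic energy at ωB97M-V/def2-TZVP on geometries from B3LYP-D3(BJ)/def2-SVP in the gas phase, and a barrier is counted from the separated molecules. The exo transition state carries a barrier of 9.1 kcal/mol in electronic energy above the separated molecules at ωB97M-V/def2-TZVP//B3LYP-D3(BJ)/def2-SVP in the gas phase. The blind forecast of 19.0 kcal/mol for the barrier in electronic energy above the separated molecules at ωB97M-V/def2-TZVP//B3LYP-D3(BJ)/def2-SVP in the gas phase came out 9.9 kcal/mol too high.

The bare electronic energy is the first of several kinds of energy. Zero-point energy is the vibrational energy that a molecule retains in its lowest state. With this term included, the calculation has a barrier of 10.7 kcal/mol in electronic energy with zero-point energy above the separated molecules at ωB97M-V/def2-TZVP//B3LYP-D3(BJ)/def2-SVP in the gas phase. Enthalpy comes next, with a barrier of 10.0 kcal/mol in enthalpy above the separated molecules at ωB97M-V/def2-TZVP//B3LYP-D3(BJ)/def2-SVP in the gas phase. Free energy brings a barrier of 24.4 kcal/mol in free energy (harmonic, 1 atm) above the separated molecules at ωB97M-V/def2-TZVP//B3LYP-D3(BJ)/def2-SVP in the gas phase. The low-mode treatment gives a barrier of 24.7 kcal/mol in free energy (low modes after Grimme, 1 atm) above the separated molecules at ωB97M-V/def2-TZVP//B3LYP-D3(BJ)/def2-SVP in the gas phase. A change of standard state leads to a barrier of 22.5 kcal/mol in free energy (harmonic, 1 M) above the separated molecules at ωB97M-V/def2-TZVP//B3LYP-D3(BJ)/def2-SVP in the gas phase. With both changes in place, the saddle point shows a barrier of 22.8 kcal/mol in free energy (low modes after Grimme, 1 M) above the separated molecules at ωB97M-V/def2-TZVP//B3LYP-D3(BJ)/def2-SVP in the gas phase.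

All of these count from the separated molecules. The complex of the two partners offers a second starting point, and from it the calculation finds a barrier of 15.1 kcal/mol in electronic energy above the complex of the two partners at ωB97M-V/def2-TZVP//B3LYP-D3(BJ)/def2-SVP in the gas phase. In free energy this starting point carries a barrier of 19.1 kcal/mol in free energy (harmonic, 1 M) above the complex of the two partners at ωB97M-V/def2-TZVP//B3LYP-D3(BJ)/def2-SVP in the gas phase. Counted from the complex of the two partners the barrier in electronic energy at B3LYP-D3(BJ)/def2-SVP in the gas phase is 8.7 kcal/mol higher than counted from the separated molecules. The depth of the complex is no sharp number here: in a double-zeta basis close partners borrow each other's basis functions, and that lowers both the complex and the transition state by a few kcal/mol against the separated molecules.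

The two sides show a -49.9 kcal/mol reaction energy in electronic energy between the separate, relaxed molecules of the two sides at ωB97M-V/def2-TZVP//B3LYP-D3(BJ)/def2-SVP in the gas phase. The blind forecast of -31.0 kcal/mol for the reaction energy in electronic energy between the separate, relaxed molecules of the two sides at ωB97M-V/def2-TZVP//B3LYP-D3(BJ)/def2-SVP in the gas phase came out 18.9 kcal/mol too high. The path spans a -41.1 kcal/mol reaction energy in electronic energy between the minima at the two ends of the path at ωB97M-V/def2-TZVP//B3LYP-D3(BJ)/def2-SVP in the gas phase. The same path shows a -36.2 kcal/mol reaction energy in electronic energy between the minima at the two ends of the path at B3LYP-D3(BJ)/def2-SVP in the gas phase.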